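`c1cc([CH:7]=[CH2:4])cs1.N#Cc1cccc([C:10](=[O:5])[O:9][OH:1])c1`

I start with the drawing. C7 carries the thiophene ring and is double-bonded to C4, a methylene end. O1 sits on O9 and carries H1. O9 is bonded to C10, and C10 also holds the doubly bonded O5 and a benzene ring with a cyano group. The whole reaction as drawn is `c1cc([CH:7]=[CH2:4])cs1.N#Cc1cccc([C:10](=[O:5])[O:9][OH:1])c1>>c1cc([C@H:7]2[CH2:4][O:1]2)cs1.N#Cc1cccc([C:10]([OH:5])=[O:9])c1`. As drawn, from left to right, this step is an epoxidation of an alkene by a peracid (the Prilezhaev reaction).

Now my inventory of bonds. C4-O1 forms. C7-O1 forms. O1-O9 breaks. O1-H1 breaks, and H1-O5 forms. So O1 ends up on C4 and C7, and H1 ends up on O5. I fix that list and move on.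

The forecaster reasoned that the cyano group should weaken O1-O9 and lower the barrier. The forecaster expected the thiophene ring on C7 to pull the barrier down as well. The forecaster thought that C7 could best support positive charge as O1 is delivered. The forecaster reasoned that H1 should move to O5 only once O1-O9 was largely cleaved. It concluded that C7-O1 would change earlier than H1-O5. The forecaster judged that a strongly exothermic step should have an early transition state. It inferred a path in two stages through one transition state.

I need a convention for the energies. The level is B3LYP-D3(BJ)/def2-SVP in the gas phase and the energies are given in electronic energy, unless something else is named; a barrier is counted from the complex of the two partners. I need one for the bonds too. Bond orders are Wiberg bond orders in the IAO basis.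

Where does the transition state lie? The transition state lies at 27% of the stretch of the path in which the bonds change. Now C4-O1 and O1-O9, with C7-O1 beside them. 26% into the stretch of the path in which the bonds change, the electronic energy at B3LYP-D3(BJ)/def2-SVP in the gas phase stands at 20.9 kcal/mol above the complex of the two partners; C4-O1 is 2.01 Å long (bond order 0.33), C7-O1 is 2.38 Å long (0.16), H1-O5 is 1.70 Å long (0.12), O1-H1 is 1.00 Å long (0.74), O1-O9 is 1.78 Å long (0.56).

How high is the barrier? The calculation gives a barrier in electronic energy above the complex of the two partners at ωB97M-V/def2-TZVP//B3LYP-D3(BJ)/def2-SVP in the gas phase that comes to 29.3 kcal/mol. The path's own figure is a barrier in electronic energy above the complex of the two partners at B3LYP-D3(BJ)/def2-SVP in the gas phase that comes to 20.9 kcal/mol. The blind forecast of 13.0 kcal/mol for the barrier in electronic energy above the complex of the two partners at B3LYP-D3(BJ)/def2-SVP in the gas phase lies 7.9 kcal/mol under the calculated value.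

The position of that saddle point comes next. The blind forecast that the transition state would be early holds: the several forming and breaking bonds have made 23% of their change in bond order at the transition state, on average: by that measure (under 40% early, over 60% late) it is early; where it lies on the way, in per cent of the stretch, is another measure. I compare C4-O1 and C7-O1 at the saddle point. At the transition state, C4-O1 is further along than C7-O1.

Do the bonds change together or one after the other? Along the path O1-O9 changes before C7-O1. What about the two bonds to H1? Along the path H1-O5 and O1-H1 change together. One pair remains: C7-O1 and H1-O5. The blind forecast that C7-O1 would change before H1-O5 along the path has the numbers leaning for it: the bond orders at the points given here put C7-O1 ahead, though it does not lead by enough on every measure for a firm call.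

And the shape of the whole path? The forecast that the path would run in two stages holds: the path runs in two stages through a single transition state, with no minimum between them.

I move on along the path and watch O1-O9 and H1-O5. 50% into the stretch of the path in which the bonds change, the electronic energy at B3LYP-D3(BJ)/def2-SVP in the gas phase stands at 12.5 kcal/mol above the complex of the two partners; C4-O1 is 1.68 Å long (bond order 0.72), C7-O1 is 2.17 Å long (0.29), H1-O5 is 1.66 Å long (0.16), O1-H1 is 1.02 Å long (0.70), O1-O9 is 2.04 Å long (0.22). The point at 50% of that stretch is not the path's end: its energy stands 63.8 kcal/mol above the minimum at the product end of the path. The calculation puts the whole step at a reaction energy in electronic energy between the minima at the two ends of the path at B3LYP-D3(BJ)/def2-SVP in the gas phase that comes to -51.3 kcal/mol.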